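How far along its path does the saddle point of this step lie, and where does that stand among steps of its kind?

Let us begin with the drawing and with what sits on the reacting atoms: `FC(F)(F)[C@@H:6]1[CH:5]=[CH:4][O:2]1>>FC(F)(F)/[CH:6]=[CH:5]\[CH:4]=[O:2]`. On the left, C6 carries the trifluoromethyl group and one hydrogen. Its neighbours in the ring are C5 and O2. C5 carries one hydrogen, and C4 carries one hydrogen as well. O2 carries no substituent, and both of its bonds lie in the ring. The trifluoromethyl group is therefore the one group other than hydrogen on these four atoms, and it stands on C6, at one end of O2-C6.

The left side is a four-membered ring with one carbon-carbon double bond. The right side has no ring: it is an open-chain aldehyde that also holds a carbon-carbon double bond. Neither side bears a formal charge, and the two sides contain the same atoms, which makes them isomers.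

As drawn, from left to right, this step is a four-electron ring opening of a 2H-oxete.

Now read the bonds across the arrow, one at a time. One bond breaks: O2-C6, the ring bond between the oxygen and the carbon with the trifluoromethyl group. No bond forms between atoms that were apart. The other three changes are changes of order. O2-C4 rises to a double bond. C5-C6 rises to a double bond. C4-C5 drops to a single bond.

Look at what each atom has become on the right. C4 is the aldehyde carbon, with O2 as its oxygen and its one hydrogen still in place. C5 keeps its hydrogen. C6 keeps both its hydrogen and the trifluoromethyl group, and it is now a carbon of a double bond. C6 is a stereocentre on the left, and that stereocentre is gone on the right. The atoms O2, C4, C5 and C6 are linked in that order on both sides of the arrow. The link that closes their ring on the left is absent on the right.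

Counted from the minimum at the reactant end of the path, the energies are electronic, at B3LYP-D3(BJ)/def2-SVP in the gas phase; how far a bond has come is measured by the share made of its change in Wiberg bond order from end to end of the path. 29.9 kcal/mol up to the saddle point, -21.9 kcal/mol from end to end of the path. The saddle point in numbers: O2-C6 1.99 Å (bond order 0.51). The breaking bond has come 48% of its way at the saddle point; the 209 steps of its class computed alike show a median of 48%, eight of ten between 45% and 57%: this step lies inside that span. These steps split at their median reaction energy, -27.6 kcal/mol: the more downhill half has its saddle points at a median of 48%, the other half at 50%: in this class the two halves do not part clearly; this step is of the less downhill half. Its class beside two others computed alike, in the order of their median reaction energies; each gives that median and the median of how far the bonds have come at the saddle points: a 1,3-dipolar cycloaddition of a nitrile oxide to an alkene, 1,461 steps: -34.6 kcal/mol, 26%; this step's class, 209 steps: -27.6 kcal/mol, 48%; a loss of carbon monoxide from a furan-2,3-dione to an alpha-oxoketene, 158 steps: +18.8 kcal/mol, 69%. At the more reliable ωB97M-V/def2-TZVP the median reaction energy for the 1,3-dipolar cycloaddition of a nitrile oxide to an alkene would be about -45 kcal/mol in place of -34.6 kcal/mol.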